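`C[B:1](C)[C@H:4]1[CH:2]=[CH:9][C:8](Br)=[CH:7]1`

The reactant is built on a five-membered carbon ring with a bromine on it. A dimethylboryl group sits on C4, the saturated ring carbon, so the boron atom B1 carries two methyl groups and C4. The ring neighbours of C4 are C2 and C7. C2 is double-bonded to C9, C7 is double-bonded to C8, and C8 carries the bromine. The step as drawn is `C[B:1](C)[C@H:4]1[CH:2]=[CH:9][C:8](Br)=[CH:7]1>>C[B:1](C)[C@@H:2]1[CH:4]=[CH:7][C:8](Br)=[CH:9]1`. Across it, B1-C2 forms and B1-C4 breaks. In the ring, C4-C7 rises to a double bond, C9-C8 rises to a double bond, C2-C9 drops to a single bond and C8-C7 drops to a single bond.

As drawn, from left to right, this step is a [1,5]-sigmatropic shift of a boryl group around a cyclopentadiene ring.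

The two sides of this step are mirror images of one molecule, which a drawing without stereo marks does not show: the step is degenerate.

The forecaster reasoned that the empty p orbital of boron could engage the pi system of the ring at the transition state. The forecaster pictured boron bridging C2 and C4 in that structure. The move should then cost less than the same move of a hydrogen on this ring. The forecaster argued that the carbon bearing boron would stand in the same relation to the carbon bearing bromine on both sides. It concluded that the two sides should lie level in energy.

How high is the step? What follows is electronic energy at ωB97M-V/def2-TZVP on geometries from B3LYP-D3(BJ)/def2-SVP in the gas phase wherever nothing else is named, with each barrier counted from the reactant at its lowest located minimum. The calculation gives a barrier in electronic energy above the reactant at its lowest located minimum at ωB97M-V/def2-TZVP//B3LYP-D3(BJ)/def2-SVP in the gas phase that comes to 4.4 kcal/mol. The blind forecast of 12.0 kcal/mol for the barrier in electronic energy above the reactant at its lowest located minimum at ωB97M-V/def2-TZVP//B3LYP-D3(BJ)/def2-SVP in the gas phase came out 7.6 kcal/mol too high.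

That figure is the bare electronic one, and the other kinds of energy can now be taken one at a time. Going from electronic energy to electronic energy with zero-point energy at B3LYP-D3(BJ)/def2-SVP in the gas phase moves the barrier, counted from the reactant at its lowest located minimum, by 0.1 kcal/mol, which counts as about the same. Next comes a barrier in electronic energy with zero-point energy above the reactant at its lowest located minimum at ωB97M-V/def2-TZVP//B3LYP-D3(BJ)/def2-SVP in the gas phase that comes to 4.3 kcal/mol.

Enthalpy is the following kind. Going from electronic energy to enthalpy at B3LYP-D3(BJ)/def2-SVP in the gas phase moves the barrier, counted from the reactant at its lowest located minimum, by 0.6 kcal/mol, which counts as about the same. The step then shows a barrier in enthalpy above the reactant at its lowest located minimum at ωB97M-V/def2-TZVP//B3LYP-D3(BJ)/def2-SVP in the gas phase that comes to 3.8 kcal/mol.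

Free energy is the last kind, and it can be had in several forms. Going from electronic energy to free energy (harmonic, 1 atm) at B3LYP-D3(BJ)/def2-SVP in the gas phase raises the barrier, counted from the reactant at its lowest located minimum, by 1.1 kcal/mol. The saddle point stands at a barrier in free energy (harmonic, 1 atm) above the reactant at its lowest located minimum at ωB97M-V/def2-TZVP//B3LYP-D3(BJ)/def2-SVP in the gas phase that comes to 5.5 kcal/mol. The other standard state brings a barrier in free energy (harmonic, 1 M) above the reactant at its lowest located minimum at ωB97M-V/def2-TZVP//B3LYP-D3(BJ)/def2-SVP in the gas phase that comes to 5.5 kcal/mol.

The treatment of low modes after Grimme places the entropy of each vibration between that of a harmonic oscillator and that of a free rotor, closer to the rotor the softer the vibration, while zero-point energy and enthalpy stay harmonic. With this treatment the calculation arrives at a barrier in free energy (low modes after Grimme, 1 atm) above the reactant at its lowest located minimum at ωB97M-V/def2-TZVP//B3LYP-D3(BJ)/def2-SVP in the gas phase that comes to 5.0 kcal/mol. The matching standard state brings a barrier in free energy (low modes after Grimme, 1 M) above the reactant at its lowest located minimum at ωB97M-V/def2-TZVP//B3LYP-D3(BJ)/def2-SVP in the gas phase that comes to 5.0 kcal/mol.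

From where is all this counted? So far every barrier began at the reactant at its lowest located minimum. The minimum at the reactant end of the path offers a starting point of its own, and it carries a barrier in electronic energy above the minimum at the reactant end of the path at ωB97M-V/def2-TZVP//B3LYP-D3(BJ)/def2-SVP in the gas phase that comes to 4.3 kcal/mol.

What remains is where the step leads. The path shows a reaction energy of 0.0 kcal/mol in electronic energy between the minima at the two ends of the path at ωB97M-V/def2-TZVP//B3LYP-D3(BJ)/def2-SVP in the gas phase. The geometry method has a reaction energy of 0.0 kcal/mol in electronic energy between the minima at the two ends of the path at B3LYP-D3(BJ)/def2-SVP in the gas phase. The step has a reaction energy of 0.0 kcal/mol in electronic energy between the separate, relaxed molecules of the two sides at ωB97M-V/def2-TZVP//B3LYP-D3(BJ)/def2-SVP in the gas phase. The blind forecast of 0.0 kcal/mol for the reaction energy in electronic energy between the separate, relaxed molecules of the two sides at ωB97M-V/def2-TZVP//B3LYP-D3(BJ)/def2-SVP in the gas phase came out exactly right, which counts as a hit.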